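`C#[C:1][CH:3](C)[N:5](C)[C:4](C)=O`

Both reactions start from one skeleton. Nitrogen N5 carries a methyl group, the acetyl group through its carbonyl carbon C4, and the carbon C3, and C3 is joined to C1, the inner carbon of a terminal alkyne. Both also make the same changes: C4-C1 forms, C3-C1 breaks, N5-C4 breaks, and C3-N5 rises to a double bond. The alkyne thus moves from C3 to C4, and one molecule becomes two. The four atoms C1, C3, N5 and C4 form the ring of the transition state. For the methyl member the reaction is `C#[C:1][CH:3](C)[N:5](C)[C:4](C)=O>>C/[N:5]=[CH:3]\C.C#[C:1][C:4](C)=O`, and for the hydrogen member it is `C#[C:1][CH2:3][N:5](C)[C:4](C)=O>>C[N:5]=[CH2:3].C#[C:1][C:4](C)=O`.

What differs? Only the group on C3. In the methyl member, `C#[C:1][CH:3](C)[N:5](C)[C:4](C)=O`, C3 bears a methyl group and one hydrogen. In the hydrogen member, `C#[C:1][CH2:3][N:5](C)[C:4](C)=O`, it bears two hydrogens. The varied group therefore sits directly on a reacting atom, one that loses a bond to C1 and gains a double bond to N5. Two questions are open. What does this group do to the barrier, and what does it do to the bonds in the ring?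

The barrier comes first, and for the energies the level is ωB97M-V/def2-TZVP//B3LYP-D3(BJ)/def2-SVP in the gas phase and the energies are given in electronic energy, unless something else is named; a barrier is counted from the minimum at the reactant end of the path. In the calculation, from the hydrogen member to the methyl member the barrier in electronic energy above the minimum at the reactant end of the path at ωB97M-V/def2-TZVP//B3LYP-D3(BJ)/def2-SVP in the gas phase goes down by 7.2 kcal/mol, from 86.6 kcal/mol to 79.4 kcal/mol.

What do the transition states look like? The group stands on C3, so the bond to look at is the one C3 gives up, C3-C1, then the other breaking bond, N5-C4, then the new one, C4-C1. The methyl member shows lengths of 2.30 Å for C4-C1 and 2.52 Å for C3-C1 and 1.55 Å for N5-C4 at the transition state of the methyl member. The hydrogen member shows lengths of 2.24 Å for C4-C1 and 2.49 Å for C3-C1 and 1.57 Å for N5-C4 at the transition state of the hydrogen member.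

Do the two breaking bonds differ between the members? Distance is one measure of how far a bond has come and bond order is another, and here bond orders are Wiberg bond orders in the IAO basis, at B3LYP-D3(BJ)/def2-SVP. Set side by side, the two members are about the same in the C3-C1 distance, the N5-C4 distance, the share of its change in bond order that C4-C1 has made, the share of its change in bond order that C3-C1 has made and the share of its change in bond order that N5-C4 has made, all at the transition state.

What of C4-C1, the new bond between the acetyl carbon and the alkyne carbon? Its distance is the one left to compare: C4-C1 at the transition state of the methyl member, 2.30 Å, is longer than that bond at the transition state of the hydrogen member, 2.24 Å.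

Where does C3-C1 stand against the other two bonds within each member? Take the methyl member: at the transition state of the methyl member, C4-C1 is less advanced than C3-C1. Also, at the transition state of the methyl member, C3-C1 is further along than N5-C4. Now take the hydrogen member: at the transition state of the hydrogen member, C3-C1 is further along than C4-C1. Likewise, C3-C1 is further along than N5-C4 at the transition state of the hydrogen member.

Where on the path does the saddle point stand? In the calculation, the transition state is central in both members.

Where does each path end, once the two product molecules are apart? Here the reaction energy in electronic energy between the minima at the two ends of the path at ωB97M-V/def2-TZVP//B3LYP-D3(BJ)/def2-SVP in the gas phase for the methyl member, 30.9 kcal/mol, is lower than that for the hydrogen member, 32.1 kcal/mol.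

How far does the effect on the barrier hang on the level used? The methyl member has a barrier for the methyl member of 79.1 kcal/mol in electronic energy above the minimum at the reactant end of the path at B3LYP-D3(BJ)/def2-SVP in the gas phase. The hydrogen member has a barrier for the hydrogen member of 86.4 kcal/mol in electronic energy above the minimum at the reactant end of the path at B3LYP-D3(BJ)/def2-SVP in the gas phase.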